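Student: Which bonds change in this step, and what can I carry over to a further step of its kind?

Tutor: Read the groups off the drawing first: `C[Se@:4](=[O:5])[CH2:2][CH2:6]C#N>>C[Se:4][OH:5].N#C[CH:6]=[CH2:2]`. The step drawn here, read from left to right, is a selenoxide syn elimination. Se4 carries a methyl group, the doubly bonded O5 and C2. C2 is a methylene carbon joined to C6, and C6 bears the cyano group and H6. H6 leaves C6 and passes to O5: H6-C6 breaks and H6-O5 forms. In the same step C2-Se4 breaks, C6-C2 rises to a double bond, and Se4-O5 drops to a single bond. At the saddle point the reacting atoms Se4, O5, H6, C6 and C2 form a ring of five atoms. One product, `C[Se:4][OH:5]`, has O5 bonded to Se4 and the former H6. The other, `[CH2:2]=[CH:6]C#N`, is acrylonitrile, with the cyano group on C6 and C2 as its methylene end.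

The level is B3LYP-D3(BJ)/def2-SVP throughout, and the kind of energy is electronic; a solvent model enters by single points alone, on the geometries optimised in the gas phase; every barrier is taken from the reactant at its lowest located minimum. From the gas phase to a conductor-like polarizable continuum model of toluene this step's barrier goes from 13.4 kcal/mol to 13.9 kcal/mol: a change of +0.5 kcal/mol. Looking at all 134 counted steps of this class, a median shift of +1.1 kcal/mol is found, and a span of +0.4 kcal/mol to +1.5 kcal/mol for eight of ten; this step is one of the counted; it lies within that span. Turning to a further step of this class, add 1.1 kcal/mol to the value in the gas phase, and the result estimates that step's barrier in the conductor-like model of toluene, in most cases within 0.7 kcal/mol (so far does the span reach from its median); the margin is as wide as the shift scatters in the class and says nothing of a model's accuracy; at 0.7 kcal/mol the margin is over half of the median's 1.1 kcal/mol: the rule says which way the barrier shifts rather than how far. Taking this step as the case, 13.4 kcal/mol plus 1.1 kcal/mol is 14.5 kcal/mol; in the conductor-like model of toluene the calculation finds 13.9 kcal/mol; the gap, 0.6 kcal/mol, lies inside the margin; the barrier in the gas phase, left as it is, lies 0.5 kcal/mol from the value computed in the conductor-like model of toluene: nearer than the rule's estimate.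

How often such an estimate holds was counted on some computed cases of the class; for further cases it may hold less often.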